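`COC(OC)[C@:6]1(C)[CH:9]=[CH:7][CH2:8][S:1]1(=O)=O`

On the left, C6 bears a methyl group and a dimethoxymethyl group and is bonded to the sulfone sulfur S1 in `COC(OC)[C@:6]1(C)[CH:9]=[CH:7][CH2:8][S:1]1(=O)=O`; the other carbon on S1 is the methylene carbon C8. On the right stand the diene `COC(OC)/[C:6](C)=[CH:9]\[CH:7]=[CH2:8]` and sulfur dioxide, `O=[S:1]=O`. As drawn, from left to right, this step is a cheletropic loss of sulfur dioxide from a 3-sulfolene to a diene. The reactant is a five-membered cyclic sulfone with one double bond in the ring. Two bonds break, C6-S1 and C8-S1, and S1 departs from the carbon skeleton with both of its oxygens. The product side has no new link between atoms that were apart in the reactant. C6-C9 rises to a double bond and C7-C8 rises to a double bond, while C9-C7, the double bond of the ring, drops to a single bond. The carbons C6, C9, C7 and C8 now make an open chain, with C6 and C8 as its ends. The stereocentre drawn at C6 is gone in the diene. The new C6-C9 double bond is drawn with a definite geometry: the dimethoxymethyl group stands cis to C7, and the methyl group stands trans to it. Throughout this class one molecule becomes two; energies, geometries and harmonic frequencies alike come from B3LYP-D3(BJ)/def2-SVP, gas phase; the two reaction energies told here are taken between the separate, relaxed molecules of the two sides, as the product side's energy less the reactant side's; each species counts as an ideal gas at 1 atm, 298.15 K. This step has an electronic reaction energy of 12.0 kcal/mol; in free energy it stands at -6.3 kcal/mol: a correction of -18.3 kcal/mol. One molecule ends as two, so vibration has turned into free motion: the entropy term alone comes to -15.8 kcal/mol; zero-point energy and thermal enthalpy make up the other -2.5 kcal/mol of the correction. Across all classes, over 8,144 computed steps in which one molecule becomes two (none larger than 24 non-hydrogen atoms), around a median of -15.1 kcal/mol, four in five of the corrections lie from -17.1 kcal/mol to -13.3 kcal/mol; for a similar step of a class not counted here: take 15.1 kcal/mol off its electronic reaction energy; margin 2.0 kcal/mol. That margin comes from the steps counted, most of which lose a small molecule, and does not hold for every class: many steps that split a molecule take off about 18 kcal/mol. Counting this class alone, 493 steps give a median correction of -16.5 kcal/mol, four in five between -17.4 kcal/mol and -15.9 kcal/mol; this step's own correction lies under that range. The class's rule gives a further step's reaction energy in free energy as its electronic reaction energy less 16.5 kcal/mol, give or take 0.9 kcal/mol (how far that range reaches from its median); such a margin covers the correction alone and says nothing of how accurate either reaction energy is. On this step, by the count of molecules alone, 12.0 kcal/mol less 15.1 kcal/mol gives -3.1 kcal/mol, 3.2 kcal/mol from the computed -6.3 kcal/mol: outside the count's margin of 2.0 kcal/mol. With the class's median instead, 12.0 kcal/mol less 16.5 kcal/mol makes -4.5 kcal/mol, 1.8 kcal/mol away from the computed -6.3 kcal/mol, outside the class's margin of 0.9 kcal/mol; the nearer estimate is the class's.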